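Read off the drawing `CC(=O)c1ccc(/[N:1]=[CH:7]/[O:8][C:3](C)=O)cc1>>CC(=O)c1ccc([N:1]([C:3](C)=O)[CH:7]=[O:8])cc1`, the reacting atoms form a short chain: N1, C7, O8, C3. N1 carries a benzene ring and a double bond to C7; C7 carries one hydrogen and O8; O8 carries C3, the carbonyl carbon of an acetyl group.

The step drawn here, read from left to right, is a Mumm rearrangement.

The left side is one molecule and the right side is one molecule, so no partner comes in and nothing leaves: the two are isomers, and neither carries a formal charge. The benzene ring has a second substituent, another acetyl group, para to N1. That group carries no label, and its bonds are the same on both sides of the arrow. At C3 sit a methyl group and a carbonyl oxygen, and both are still on C3 in the product. The hydrogen on C7 also stays where it is.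

The change is confined to the chain. The N1-C3 bond forms and the O8-C3 bond breaks, which hands the acetyl group from oxygen to nitrogen. The C7-O8 bond rises to a double bond, and the C7-N1 bond drops to a single bond.

What is new in the product is the nitrogen's surroundings: N1 now bears three carbons through single bonds, namely the ring carbon, C3 of the acetyl group and C7, which has become the carbon of a formyl group with O8 as its carbonyl oxygen.

Geometries from B3LYP-D3(BJ)/def2-SVP; on them electronic energies in the gas phase, barriers from the reactant at its lowest located minimum. This step's barrier is 22.3 kcal/mol at B3LYP-D3(BJ)/def2-SVP and 21.9 kcal/mol at B3LYP-D3(BJ)/def2-TZVP: it moves by -0.4 kcal/mol. Of its class 52 steps are computed alike: for them that move has a median of 0.0 kcal/mol, and eight of ten lie between -0.5 kcal/mol and +0.5 kcal/mol: this step lies inside that span. A small median move, 0.0 kcal/mol: what counts on a next step of this class computed alike is the allowance, 0.5 kcal/mol around the barrier at B3LYP-D3(BJ)/def2-SVP with the median added: it held in eight of ten or more of these steps. For this step too the sum came within the allowance: 22.3 kcal/mol, 0.4 kcal/mol from its barrier at B3LYP-D3(BJ)/def2-TZVP; taken as it is, the barrier at B3LYP-D3(BJ)/def2-SVP misses that at B3LYP-D3(BJ)/def2-TZVP by 0.4 kcal/mol; this step is itself among the 52 steps counted.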